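Start with what hangs on the reacting atoms in `CC(=O)[C:6]#[N+:9][N-:2]C.FC(F)(F)[C:4]#[N:3]>>CC(=O)[c:6]1[n:9][n:2](C)[c:4](C(F)(F)F)[n:3]1`. C6 carries an acetyl group, its carbonyl carbon bonded straight to C6. N2 carries a methyl group. C4 carries a trifluoromethyl group. N3 and N9 carry no substituent. The molecule with the acetyl group is an open chain of three reacting atoms, C6, N9 and N2: C6 is triple-bonded to N9 and N9 is single-bonded to N2, with a formal positive charge on N9 and a formal negative charge on N2. The other molecule is trifluoroacetonitrile, with C4 triple-bonded to N3 at its end. The two molecules join at both ends of the chain: C6-N3 forms between the carbon end of the chain and the terminal nitrogen of trifluoroacetonitrile, and N2-C4 forms between the nitrogen end of the chain and the carbon of the cyano group. No bond breaks; C6-N9 and N3-C4, triple in the reactants, end up as ring bonds. New in the product is an aromatic five-membered ring of C6, N9, N2, C4 and N3, with no formal charges as drawn: C6 now bears N3, and N2 now bears C4 beside its methyl group and N9.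

The numbers of 55 reactions of our own computing, each, as drawn, a 1,3-dipolar cycloaddition of a nitrile imine to a nitrile, stand together on a card (a summary in numbers, counted over reactions of one class) of this reaction's class; without exception they pair a nitrile imine with a nitrile whose cyano group stands on a saturated carbon or an aromatic ring, a cyanoformate ester, a carbamoyl cyanide, a sulfonyl cyanide, or an N,N-disubstituted cyanamide. The level is ωB97M-V/def2-TZVP//B3LYP-D3(BJ)/def2-SVP in the gas phase, the energies are electronic, and a barrier counts from the separated molecules. 5.7 kcal/mol is the card's median barrier, and 2.1 kcal/mol to 8.5 kcal/mol holds eight of ten of its barriers. How far the median of the others carries as an estimate, the members show: left out in turn and given it, they are missed by 2.3 kcal/mol on the mean; for 47% of them it lies within two kcal/mol. The other members' median gives this reaction 5.8 kcal/mol. The barrier that the calculation finds for this reaction is 2.8 kcal/mol. The range of eight in ten of the card's barriers has this one inside it. Estimate and calculation lie 3.0 kcal/mol apart, the estimate too high; on the mean the card errs by 2.3 kcal/mol, so this miss is the larger. At the saddle point, C6-N3: between 1.96 Å and 2.38 Å in eight of ten of the card's reactions, 2.11 Å by the card's estimate, 2.31 Å in the calculation; N2-C4: between 2.14 Å and 2.70 Å in eight of ten of the card's reactions, 2.34 Å by the card's estimate, 2.16 Å in the calculation. The estimate has the two forming bonds the wrong way round: it makes N2-C4 the longer, the calculation C6-N3.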